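Which bonds have to be made and broken, and between which labelled atoms, in `[Cl:3][C:1][Cl:4].Fc1c(F)c(F)c([C:5]#[C:9]c2ccccc2)c(F)c1F>>Fc1c(F)c(F)c([C:5]2=[C:9](c3ccccc3)[C@:1]2([Cl:3])[Cl:4])c(F)c1F`?

The step drawn here, read from left to right, is an addition of a singlet carbene to an alkyne (a cyclopropene forms).

C1-C5 and C1-C9 have to be made, and the drawing shows no bond that has to be broken. Both new bonds end at C1. C5-C9 is a triple bond on the left of the arrow and a double bond on the right.

The left side holds two separate molecules. One of them is dichlorocarbene, `[Cl:3][C:1][Cl:4]`: a neutral carbon, C1, with only two single bonds, one to Cl3 and one to Cl4. The other is an internal alkyne, `Fc1c(F)c(F)c([C:5]#[C:9]c2ccccc2)c(F)c1F`, whose two alkyne carbons are C5 and C9, neither of them bearing hydrogen. C5 carries a pentafluorophenyl ring, a benzene ring with a fluorine atom on each of the five carbons that are free. C9 carries an unsubstituted phenyl ring.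

The right side holds one molecule, `Fc1c(F)c(F)c([C:5]2=[C:9](c3ccccc3)[C:1]2([Cl:3])[Cl:4])c(F)c1F`, which contains every atom of the two on the left. C1, C5 and C9 make up its three-membered ring. C1 is the saturated ring atom, with four single bonds, and both chlorine atoms stand on this one carbon. C5 and C9 are the doubly bonded pair of the ring; each has one further single bond to C1 and one to its aryl ring.

By reaction energy is meant the difference between the separate, relaxed molecules of the two sides; the comparison is of electronic energies in the gas phase; the geometries come from B3LYP-D3(BJ)/def2-SVP and stay the same at both levels.

The reaction energy of this step is -71.5 kcal/mol at M06-2X/def2-TZVP, -69.9 kcal/mol at ωB97M-V/def2-TZVP: the reaction energy shifts by +1.6 kcal/mol.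

In this class, with 239 steps counted, shifts run from +1.9 kcal/mol to +3.4 kcal/mol in eight cases of ten, with a median of +2.7 kcal/mol; among those counted, this step lies under that span.

On a further step of the class, its reaction energy at M06-2X/def2-TZVP plus 2.7 kcal/mol stands for the one at ωB97M-V/def2-TZVP, usually to within 0.8 kcal/mol (how far the span above reaches from its median); what the margin covers is the shift's spread among the counted steps, not the error of either level.

Applied to this step, the rule turns -71.5 kcal/mol into -68.8 kcal/mol (plus 2.7 kcal/mol); the value computed at ωB97M-V/def2-TZVP is -69.9 kcal/mol; the difference, 1.1 kcal/mol, is outside the margin.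

How often such an estimate holds was counted on some computed cases of the class; for further cases it may hold less often.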